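Working through `[CH:6]#[N+:5][CH2-:8].C/[N:7]=[CH:4]/CCC#N>>C[N:7]1[CH2:8][N:5]=[CH:6][C@@H:4]1CCC#N`: the bonds to make are C6-C4 and C8-N7, and C4-N7 drops to a single bond.

The step drawn here, read from left to right, is a 1,3-dipolar cycloaddition of a nitrile ylide to an imine.

Start with the three-atom partner, `[CH:6]#[N+:5][CH2-:8]`. It is a chain of three heavy atoms: C6, N5 and C8. C6 is the terminal carbon, triple-bonded to N5, and it carries one hydrogen. N5 stands between the two carbons, with the formal positive charge and no hydrogen. C8 is the other end, a methylene carbon with two hydrogens and the formal negative charge. The ylide therefore has two carbon ends, and each of them gains a new partner here: C6 goes to C4, and C8 goes to N7.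

The other partner is the imine `C/[N:7]=[CH:4]/CCC#N`. Its double bond joins N7 and C4. N7 bears a methyl group. C4 bears one hydrogen and a chain of two methylene units ending in a cyano group. That cyano group is not among the labelled atoms, and it reappears unchanged in the product. Beyond hydrogen, the groups at the reacting atoms are just these two: the methyl group on N7 and the chain on C4. C6 and C8 carry hydrogen alone.

Now the bookkeeping. C6-C4 forms, joining the terminal carbon of the ylide to the imine carbon. C8-N7 forms, joining the methylene end to the imine nitrogen. C4-N7 drops to a single bond. N5-C8 is drawn single on both sides. Nothing is drawn as breaking, and every atom of both partners stays in the product.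

The product `C[N:7]1[CH2:8][N:5]=[CH:6][C@@H:4]1CCC#N` is a five-membered ring, read around as N7, C8, N5, C6, C4 and back to N7. It is drawn with no formal charges. N7 keeps its methyl group and is now bonded to three carbons: the methyl carbon, C8 and C4. C8 is a methylene carbon between two nitrogens, N7 and N5. The one double bond of the ring joins N5 and C6, and C6 still carries its hydrogen. C4 now holds N7, C6, a hydrogen and the cyano-bearing chain, which makes it a stereocentre, and the product is drawn with one configuration there.

Counted from the complex of the two partners, the energies are electronic, at B3LYP-D3(BJ)/def2-SVP in the gas phase; how far a bond has come is measured by the share made of its change in Wiberg bond order from end to end of the path. This step's barrier is 11.8 kcal/mol and its reaction energy -53.4 kcal/mol. The saddle point in numbers: C6-C4 2.32 Å (bond order 0.28) and C8-N7 2.32 Å (bond order 0.24). There the two forming bonds have come 26% of their way on the mean; in its class, 31 steps computed alike, the median is 26% and eight of ten lie between 25% and 27%: this step lies at that median. Cut in two at their median reaction energy, -57.1 kcal/mol, these steps stand so: the more downhill half has its saddle points at a median of 26%, the other half at 27%: within a point of each other: in this class the two halves do not part; this step is of the less downhill half. Its class beside two others computed alike, in the order of their median reaction energies; each gives that median and the median of how far the bonds have come at the saddle points: this step's own class, 31 steps: -57.1 kcal/mol, 26%; 136 steps of the kind a [4+2] cycloaddition of an alpha-oxoketene with a carbonyl compound to a 1,3-dioxin-4-one: -22.6 kcal/mol, 24%; 218 steps of the kind a [1,5]-sigmatropic shift of a silyl group around a cyclopentadiene ring: +1.8 kcal/mol, 51%. Within one point of the median of this step's class: there lie eight of ten or more of its steps, and so much a next step of the class has to allow for.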